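`C[C:5](C)(/[CH:7]=[CH:2]/[N+](=O)[O-])[O:1][C:8](C(F)(F)F)=[NH:4]`

How does the nitrogen end up on C2 when the molecule starts with its oxygen on C5?

Good question. Begin with the ring in which the bonds change: it has six atoms, C5, O1, C8, N4, C2 and C7, and at the transition state it is a chair. Here is the reaction as drawn, with those labels on the atoms: `C[C:5](C)(/[CH:7]=[CH:2]/[N+](=O)[O-])[O:1][C:8](C(F)(F)F)=[NH:4]>>C[C:5](C)=[CH:7][C@H:2]([N+](=O)[O-])[NH:4][C:8](C(F)(F)F)=[O:1]`

As drawn, from left to right, this step is a [3,3]-sigmatropic rearrangement of an allylic imidate to an amide (the Overman type).

Walk round the left-hand side. C5 carries two methyl groups and is bonded to O1. O1 is joined to C8, which also bears the trifluoromethyl group and is doubly bonded to N4, and N4 holds one hydrogen. C7 is bonded to C5 and doubly bonded to C2, and C2 carries the nitro group. In the drawn reactant the ring is open between N4 and C2: no bond joins them.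

Now the right-hand side. N4-C2 forms, and O1-C5 breaks. C8-O1 rises to a double bond, and N4-C8 drops to a single bond. C5-C7 rises to a double bond, and C7-C2 drops to a single bond. So the nitro group stays on C2, N4 now carries C2, and C8 keeps its trifluoromethyl group. That is what the drawing shows; how the path runs is still open.

Before we follow it, a word on the terms: by bond order is meant the Wiberg bond order in the IAO basis. Also, unless something else is named, barriers are counted from the minimum at the reactant end of the path and given in electronic energy, in the gas phase, at B3LYP-D3(BJ)/def2-SVP.

Now keep your eye on N4 and C2, and on O1 and C5. 25% into the stretch of the path in which the bonds change, the electronic energy at B3LYP-D3(BJ)/def2-SVP in the gas phase stands at 26.3 kcal/mol above the minimum at the reactant end of the path; N4-C2 is 2.38 Å long (bond order 0.11), O1-C5 is 1.86 Å long (0.51).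

Do N4-C2 and O1-C5 change together or one after the other? Along the path O1-C5 changes before N4-C2. O1-C5 is half changed at 31% of the stretch of the path in which the bonds change, and N4-C2 is half changed at 59% of that stretch.

Where does the transition state lie? The transition state lies at 42% of that stretch. The climb to it comes out as a barrier of 29.2 kcal/mol in electronic energy above the minimum at the reactant end of the path at B3LYP-D3(BJ)/def2-SVP in the gas phase. Beside it stands a barrier of 36.2 kcal/mol in electronic energy above the minimum at the reactant end of the path at ωB97M-V/def2-TZVP//B3LYP-D3(BJ)/def2-SVP in the gas phase.

Which of the two bonds has come further at that saddle point? O1-C5 is further along than N4-C2 at the transition state. And is the transition state early, central or late? At the transition state the two forming and breaking bonds stand, on average, at 46% of their change in bond order; under 40% counts as early and over 60% as late, so it is central; the per cent of the stretch measures something else, the place on the way. The path runs in one stage.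

Now look once again at N4 and C2, and at O1 and C5. 99% into the stretch of the path in which the bonds change, the electronic energy at B3LYP-D3(BJ)/def2-SVP in the gas phase stands at 2.4 kcal/mol above the minimum at the reactant end of the path; N4-C2 is 1.50 Å long (bond order 0.94), O1-C5 is 2.54 Å long (0.01). The point at 99% of that stretch is not the path's end: its energy stands 21.4 kcal/mol above the minimum at the product end of the path. The calculation gives a reaction energy that comes to -19.0 kcal/mol in electronic energy between the minima at the two ends of the path at B3LYP-D3(BJ)/def2-SVP in the gas phase.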